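Which carbon of the alkyne ends up bonded to the carbon of the diazo compound, the one that carries the chlorine or the one that carries the hydrogen?

The two starting molecules are `CC(=O)[C:6](C)=[N+:7]=[N-:8]` and `Cl[C:4]#[CH:5]`. In the diazo compound, C6 carries an acetyl group and a methyl group and is joined to N7, and N7 is joined to the terminal nitrogen N8. In the alkyne, C4 carries the chlorine, C5 carries the hydrogen, and a triple bond joins the two. C6 and N8 each need a new partner, and the alkyne offers exactly two carbons. That leaves two ways of pairing the ends.

What does one pairing make? On the substituted carbon at carbon path, C6-C4 forms and N8-C5 forms: `CC(=O)[C:6](C)=[N+:7]=[N-:8].Cl[C:4]#[CH:5]>>CC(=O)[C@:6]1(C)[N:7]=[N:8][CH:5]=[C:4]1Cl`. The ring closes through C6, N7, N8, C5 and C4, which gives `CC(=O)[C@:6]1(C)[N:7]=[N:8][CH:5]=[C:4]1Cl`, a ring of five atoms in which the chlorine-bearing carbon is bonded to C6.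

And the other pairing? On the substituted carbon at nitrogen path, C6-C5 forms and N8-C4 forms: `CC(=O)[C:6](C)=[N+:7]=[N-:8].Cl[C:4]#[CH:5]>>CC(=O)[C@@:6]1(C)[N:7]=[N:8][C:4](Cl)=[CH:5]1`. The ring now runs through C6, N7, N8, C4 and C5, which gives `CC(=O)[C@:6]1(C)[CH:5]=[C:4](Cl)[N:8]=[N:7]1`, again a ring of five atoms, and here the chlorine-bearing carbon is bonded to N8.

Both products keep the acetyl group and the methyl group on C6, outside the ring, and both keep the hydrogen on C5. On each path C6-N7 drops to a single bond and C4-C5 drops to a double bond. The two products differ in the place of the chlorine. Three questions are open. What do the two transition states look like? How high is each barrier? Can the calculation separate the two paths?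

Take the substituted carbon at carbon path to begin with. Bond changes are followed here through their order, and the bond orders are of Wiberg's kind, in the IAO basis, at B3LYP-D3(BJ)/def2-SVP. At the transition state the reacting atoms form a ring of five atoms, and the acetyl carbonyl group is s-trans to the reacting C6-N7 double bond. The optimised structure has 2.28 Å for C6-C4 and 2.25 Å for N8-C5 at the transition state of the substituted carbon at carbon path. How far have these two bonds come? In the calculation, C6-C4 stands at 28% of its change in bond order, and N8-C5 stands at 25% of its change in bond order.

The same questions go to the substituted carbon at nitrogen path, whose transition state also has the acetyl carbonyl group s-trans to C6-N7, with a ring of five reacting atoms. Its optimised structure has 2.24 Å for C6-C5 and 2.29 Å for N8-C4 at the transition state of the substituted carbon at nitrogen path. Here C6-C5 stands at 29% of its change in bond order, and N8-C4 stands at 23% of its change in bond order.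

How high are the barriers, then? For the energies from here on, energies are given in electronic energy at ωB97M-V/def2-TZVP//B3LYP-D3(BJ)/def2-SVP in the gas phase, unless something else is named, and a barrier is counted from the separated molecules. For the two paths, the barrier in electronic energy above the separated molecules at ωB97M-V/def2-TZVP//B3LYP-D3(BJ)/def2-SVP in the gas phase on the substituted carbon at nitrogen path, 16.3 kcal/mol, and that on the substituted carbon at carbon path, 16.6 kcal/mol, are about the same. Set side by side, the barrier in electronic energy above the separated molecules at ωB97M-V/def2-TZVP//B3LYP-D3(BJ)/def2-SVP in the gas phase of the substituted carbon at carbon path and that of the substituted carbon at nitrogen path lie 0.3 kcal/mol apart, which counts as about the same.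

Which path does the calculation single out? The substituted carbon at nitrogen path and the substituted carbon at carbon path lie too close to name a winner.

Where do the two saddle points stand between the starting molecules and the rings? The transition state is early in both paths.

What do the two rings show at the far end of the reaction? For the two chlorinated products, the reaction energy in electronic energy between the separate, relaxed molecules of the two sides at ωB97M-V/def2-TZVP//B3LYP-D3(BJ)/def2-SVP in the gas phase on the substituted carbon at nitrogen path, -54.8 kcal/mol, and that on the substituted carbon at carbon path, -54.5 kcal/mol, are about the same.

Does the comparison of barriers hang on the method? For the method that supplied the geometries, the barrier in electronic energy above the separated molecules at B3LYP-D3(BJ)/def2-SVP in the gas phase on the substituted carbon at nitrogen path, 13.4 kcal/mol, and that on the substituted carbon at carbon path, 12.8 kcal/mol, are about the same.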